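`COC(=O)[c:1]1c(=O)o[cH:4][cH:2][cH:7]1.C[C:8]([N+](=O)[O-])=[CH2:6]`

Two bonds have to be made, C1-C6 and C4-C8, in the step `COC(=O)[c:1]1c(=O)o[cH:4][cH:2][cH:7]1.C[C:8]([N+](=O)[O-])=[CH2:6]>>COC(=O)[C@@:1]12C(=O)O[C@@H:4]([CH:2]=[CH:7]1)[C@@:8](C)([N+](=O)[O-])[CH2:6]2`. The step drawn here, read from left to right, is a Diels-Alder reaction of a 2-pyrone with an alkene. The pyrone `COC(=O)[c:1]1[cH:7][cH:2][cH:4]oc1=O` is a six-membered ring of five carbons and one oxygen, with the ring oxygen bonded to C4 and to the lactone carbonyl carbon, and that carbonyl carbon bonded to C1. Written with alternating bonds, its diene runs through C1, C7, C2 and C4, with double bonds at C1-C7 and C2-C4. Of these diene carbons, C1 carries the methyl ester group and has no hydrogen, while C4 carries one hydrogen next to the ring oxygen. The alkene `[CH2:6]=[C:8](C)[N+](=O)[O-]` has its double bond between C8 and C6: C8 bears a methyl group and the nitro group, and C6 is a methylene end with two hydrogens. In the step, C1-C7 and C2-C4 each drop to a single bond, C6-C8 drops to a single bond, and C7-C2 rises to a double bond. The product `COC(=O)[C@:1]12[CH:7]=[CH:2][C@H:4](OC1=O)[C@@:8](C)([N+](=O)[O-])[CH2:6]2` is a bicyclic lactone with C1 and C4 as bridgeheads, and its new ring is the carbocycle of C1, C7, C2, C4, C8 and C6. C1 now bears the new bond to the methylene carbon C6, and C4 the new bond to C8, which is a fully substituted carbon holding the methyl and nitro groups.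
Geometries from B3LYP-D3(BJ)/def2-SVP; on them electronic energies in the gas phase, barriers from the separated molecules. -12.6 kcal/mol: by so much this step's barrier moves from B3LYP/def2-SVP, 24.0 kcal/mol, to B3LYP-D3(BJ)/def2-SVP, 11.4 kcal/mol. Over 180 steps of the class, computed alike, that change has a median of -12.4 kcal/mol; its middle eight tenths run from -13.5 kcal/mol to -11.0 kcal/mol: this step lies inside that span. What carries over to a next step computed alike is the barrier at B3LYP/def2-SVP plus the class's median, with an allowance of 1.4 kcal/mol, as an estimate of the barrier at B3LYP-D3(BJ)/def2-SVP: eight of ten or more of the counted steps lay inside. If nothing is added, this step's barrier at B3LYP/def2-SVP is 12.6 kcal/mol off the one at B3LYP-D3(BJ)/def2-SVP; once the median is added the distance is 0.2 kcal/mol (the sum: 11.6 kcal/mol): within the allowance. The 180 steps counted include this step.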